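We start with what is drawn. In `C[C:8]#[N+:1][CH2-:6].CC[C:3]#[CH:2]>>CC[C:3]1=[CH:2][CH2:6][N:1]=[C:8]1C` the ethyl group sits on C3, and C2 carries a hydrogen. On the other partner, the methyl group sits on C8, and C6 is a methylene end. Two bonds form, C8-C3 and C6-C2. Each product holds a five-membered ring with one nitrogen. The second reaction on the board, `C[C:8]#[N+:1][CH2-:6].C[Si](C)(C)[C:3]#[CH:2]>>C[Si](C)(C)[C:3]1=[CH:2][CH2:6][N:1]=[C:8]1C`, has the trimethylsilyl group on C3 and everything else as before. The group that varies therefore stands directly on an atom of a forming bond.

The forecaster reasoned that the barrier should depend on how well the alkyne can accept charge. An ethyl group was expected to push electron density into the triple bond and make the alkyne a slightly worse partner. The forecaster argued that a trimethylsilyl group would lower the alkyne's empty orbital and would stabilise negative charge on the carbon next to silicon. Its greater size should cost something, but the forecaster judged that the electronic help would outweigh that cost. The forecaster expected the lower barrier from the trimethylsilyl member, with a margin trimmed by that size.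

Before any number, we agree on the setting, unless another is named: electronic energy, ωB97M-V/def2-TZVP//B3LYP-D3(BJ)/def2-SVP, the gas phase, with a barrier measured from the separated molecules. Now the two barriers: the blind forecast that the trimethylsilyl member would have the lower barrier holds: the barrier in electronic energy above the separated molecules at ωB97M-V/def2-TZVP//B3LYP-D3(BJ)/def2-SVP in the gas phase for the trimethylsilyl member, 5.6 kcal/mol, is lower than that for the ethyl member, 8.8 kcal/mol. In the calculation, the barrier in electronic energy above the separated molecules at ωB97M-V/def2-TZVP//B3LYP-D3(BJ)/def2-SVP in the gas phase of the trimethylsilyl member lies 3.2 kcal/mol below that of the ethyl member. The blind forecast of 1.5 kcal/mol for the gap by which the trimethylsilyl member would lie below the other, both barriers taken in electronic energy above the separated molecules at ωB97M-V/def2-TZVP//B3LYP-D3(BJ)/def2-SVP in the gas phase, came out 1.7 kcal/mol too small, which counts as a hit.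

Now we go to the transition states, starting at the carbon that carries the group. In the optimised structures, C8-C3 at the transition state of the ethyl member, 2.45 Å, is shorter than that bond at the transition state of the trimethylsilyl member, 2.61 Å. The other forming bond sits at C2. Here C6-C2 at the transition state of the trimethylsilyl member, 2.35 Å, is shorter than that bond at the transition state of the ethyl member, 2.50 Å.

For progress along each bond we need a scale: bond orders are Wiberg bond orders in the IAO basis, at B3LYP-D3(BJ)/def2-SVP. On that scale, at the transition state of the ethyl member, C6-C2 and C8-C3 are about equally far along. Setting the two members side by side, the two members are about the same in the share of its change in bond order that C8-C3 has made and the share of its change in bond order that C6-C2 has made, all at the transition state. On the position along the path, the transition state is early in both members.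

At the product end of the step, the reaction energy in electronic energy between the separate, relaxed molecules of the two sides at ωB97M-V/def2-TZVP//B3LYP-D3(BJ)/def2-SVP in the gas phase for the trimethylsilyl member, -89.9 kcal/mol, is higher than that for the ethyl member, -96.4 kcal/mol. Back at the barrier, with the level of the geometries, the barrier in electronic energy above the separated molecules at B3LYP-D3(BJ)/def2-SVP in the gas phase for the ethyl member, 6.4 kcal/mol, is higher than that for the trimethylsilyl member, 2.7 kcal/mol.

Does the C8-C3 distance at the transition state go along with the barrier here?

In this pair the lower barrier in electronic energy above the separated molecules at ωB97M-V/def2-TZVP//B3LYP-D3(BJ)/def2-SVP in the gas phase goes with the longer C8-C3 distance at the transition state.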